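`Cl[C:4]#[N+:2][O-:9].CC[C:5]#[C:8]C(=O)OC`

On the left, a chlorine sits on C4 of the nitrile oxide `Cl[C:4]#[N+:2][O-:9]`; C4 is joined by a triple bond to N2, which carries a formal plus charge and holds O9, with a formal minus charge. The alkyne `CC[C:5]#[C:8]C(=O)OC` has its triple bond between C5 and C8, with an ethyl group on C5 and a methyl ester group on C8. On the right stands `CC[c:5]1[o:9][n:2][c:4](Cl)[c:8]1C(=O)OC`, an isoxazole. As drawn, from left to right, this step is a 1,3-dipolar cycloaddition of a nitrile oxide to an alkyne.

Two new bonds stand on the product side: C4-C8 forms between two carbons, and O9-C5 forms between oxygen and carbon. The two ends of the alkyne carry different groups, and the drawing joins the ester end to C4 and the ethyl end to O9. The product holds a ring of five atoms, running O9, N2, C4, C8, C5. On the left C4-N2 and C8-C5 are triple bonds; on the right each of these atom pairs is a ring bond. The formal charges on N2 and O9 are gone, and the product is drawn neutral. None of the reacting atoms carries a hydrogen on either side.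

The two levels differ in how the energy is computed, not in the structures: the geometries are those of B3LYP-D3(BJ)/def2-SVP; the comparison is of electronic energies in the gas phase; reaction energies are differences between the separate, relaxed molecules of the two sides. From B3LYP-D3(BJ)/def2-SVP to B3LYP-D3(BJ)/def2-TZVP this step's reaction energy goes from -96.2 kcal/mol to -89.9 kcal/mol; the shift is +6.3 kcal/mol. For this class (231 counted steps), shifts run from +5.4 kcal/mol to +7.7 kcal/mol in eight cases of ten, with a median of +6.5 kcal/mol; this step, one of those counted, lies inside that span. With a further step of this class in hand, add 6.5 kcal/mol to the value at B3LYP-D3(BJ)/def2-SVP, and the result estimates that step's reaction energy at B3LYP-D3(BJ)/def2-TZVP, usually to within 1.2 kcal/mol (how far that span reaches from its median); the margin tells how well the one level can stand in for the other in this class, not how accurate either is. Applied to this step, the rule turns -96.2 kcal/mol into -89.7 kcal/mol (plus 6.5 kcal/mol); the calculation at B3LYP-D3(BJ)/def2-TZVP has -89.9 kcal/mol, 0.2 kcal/mol away, inside the margin.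

How often such an estimate holds was counted on some computed cases of the class; for further cases it may hold less often.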